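Look at the reactant `C[CH:4]([N:6]=[CH2:7])[CH2:1]O` and take stock of what sits where. C4 carries a methyl group, the nitrogen N6 and the carbon C1. C1 is a methylene carbon that bears the hydroxyl group. N6 is doubly bonded to C7, a terminal carbon with two hydrogens, and H7 is one of them.

What has to happen? The products are `C[CH:4]=[N+:6]=[CH-:7]` and `O[CH3:1]`. C4-C1 breaks, C7-H7 breaks, and C1-H7 forms. The carbon with the hydroxyl group leaves as methanol, taking a hydrogen from the imine carbon with it. What stays is a chain of three atoms, C4, N6 and C7, drawn with a positive charge on N6 and a negative charge on C7. Count the reacting atoms round the loop: C7, N6, C4, C1 and H7, so the transition state is a ring of five atoms.

What would you guess from the structures alone? A forecaster who saw no numbers tried this. The forecaster reasoned that the small ring gives the hydrogen a cramped route with poor alignment, so the barrier should be very costly. The forecaster judged the charged product to be high in energy, so the transition state should sit close to the product side. It reasoned that C4-C1 is the weakest and most polarizable of the bonds, so it would stretch before C7-H7 gives way. The forecaster pictured one transition state but expected a path in two distinct stages.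

Now walk the path. Two conventions come in here: unless something else is named, an energy here is an electronic energy at B3LYP-D3(BJ)/def2-SVP in the gas phase, and a barrier is counted from the minimum at the reactant end of the path, and bond orders are Wiberg bond orders in the IAO basis.

Where is the top, and where does H7 stand there between its two carbons? The calculation gives this point as the summit: 63% into the stretch of the path in which the bonds change, the electronic energy at B3LYP-D3(BJ)/def2-SVP in the gas phase stands at 83.2 kcal/mol above the minimum at the reactant end of the path; C1-H7 is 1.44 Å long (bond order 0.45), C7-H7 is 1.37 Å long (0.50), C4-C1 is 2.54 Å long (0.32). On the position of the transition state: the blind forecast that the transition state would be late does not hold: judged by how far the bond changes have come, the transition state is central.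

How high is that? From the calculation you get an 83.2 kcal/mol barrier in electronic energy above the minimum at the reactant end of the path at B3LYP-D3(BJ)/def2-SVP in the gas phase. A second functional on the same geometry gives a 91.4 kcal/mol barrier in electronic energy above the minimum at the reactant end of the path at ωB97M-V/def2-TZVP//B3LYP-D3(BJ)/def2-SVP in the gas phase. On the height: the blind forecast of 72.0 kcal/mol for the barrier in electronic energy above the minimum at the reactant end of the path at B3LYP-D3(BJ)/def2-SVP in the gas phase lies 11.2 kcal/mol under the calculated value.

Do the two breaking bonds go in a sequence? On the sequence: the blind forecast that C4-C1 would change before C7-H7 along the path has the numbers leaning its way: at the summit they put C4-C1 ahead, though not by enough on every measure for a firm call. On the shape of the path: the forecast that the path would run in two stages does not hold: the path has a single stage.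

Finally, look near the product end of the stretch, where you want to see how the methanol carbon stands to C4 and what H7 is attached to. According to the calculation, 98% into the stretch of the path in which the bonds change, the electronic energy at B3LYP-D3(BJ)/def2-SVP in the gas phase stands at 58.7 kcal/mol above the minimum at the reactant end of the path; C1-H7 is 1.09 Å long (bond order 0.89), C7-H7 is 1.90 Å long (0.06), C4-C1 is 2.78 Å long (0.03).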